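Two bonds have to be made in `O=C1CC[N+:3](=[CH2:6])[N-:2]1.CC(=O)N(C)C[C:7]#[CH:9]>>CC(=O)N(C)C[C:7]1=[CH:9][CH2:6][N:3]2CCC(=O)[N:2]21`: C6-C9 and N2-C7. No atom leaves its partner outright; C6-N3 drops to a single bond, and C9-C7 drops from a triple to a double bond. As drawn, from left to right, this step is a 1,3-dipolar cycloaddition of an azomethine imine to an alkyne.

One reactant is a five-membered ring built from N2, N3, two methylene carbons and a carbonyl carbon. The carbonyl carbon is attached to N2, which bears a formal negative charge. N3 bears a formal positive charge and, outside the ring, holds a methylene end, C6, by a double bond. The two nitrogens are bonded to each other, so the charged atoms stand side by side, with C6 at the far end of the three-atom unit.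

The other reactant is an alkyne with a hydrogen on its end carbon, C9. Its inner carbon, C7, carries a methylene group leading to an amide nitrogen, and that nitrogen also bears a methyl group and an acetyl group.

The product is neutral as drawn and has two five-membered rings that share N2, N3 and the bond between them. The new ring runs from N2 through C7, C9 and C6 to N3. Here C6 is a methylene carbon between N3 and C9. C9 keeps its hydrogen, and C7 keeps its side chain. N2 now has three bonds, to N3, the carbonyl carbon and C7; N3 has three as well, to N2, a ring methylene carbon and C6.

Reaction energies are differences between the separate, relaxed molecules of the two sides; the geometries come from B3LYP-D3(BJ)/def2-SVP and stay the same at both levels; the energies are electronic, in the gas phase. At M06-2X/def2-TZVP this step's reaction energy is -59.3 kcal/mol; at ωB97M-V/def2-TZVP it is -63.0 kcal/mol: the reaction energy shifts by -3.7 kcal/mol. In this class, with 448 steps counted, shifts run from -4.1 kcal/mol to -2.6 kcal/mol in eight cases of ten, with a median of -3.5 kcal/mol; this step is among those counted and lies inside that span. For a further step in this class, take 3.5 kcal/mol off the value at M06-2X/def2-TZVP, and the result estimates that step's reaction energy at ωB97M-V/def2-TZVP; 0.9 kcal/mol is the margin (how far that span reaches from its median); such a margin covers the move from one level to the other and says nothing of the error left at the second. On this step: -59.3 kcal/mol less 3.5 kcal/mol gives -62.8 kcal/mol; the calculation at ωB97M-V/def2-TZVP has -63.0 kcal/mol, 0.2 kcal/mol away, inside the margin; without the median shift the two values lie 3.7 kcal/mol apart.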